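Question: how does the cyano group of `C[C:6](C)([C:3]#N)[C:8]#[C:5][NH2:1]` move to the neighbouring alkyne carbon to give `CC(C)=C(C#N)[C-]=[NH2+]`, and where on the way does the energy peak?

Start with what the drawn structures show. C6 is a quaternary carbon that carries two methyl groups, the cyano carbon C3 and the alkyne carbon C8. C8 is triply bonded to C5, and C5 bears the amino nitrogen N1. In the product the cyano group stands on C8, the two methyl groups remain on C6, C5 is drawn with a negative charge and N1 with a positive one. The labelled reaction is `C[C:6](C)([C:3]#N)[C:8]#[C:5][NH2:1]>>C[C:6](C)=[C:8]([C:3]#N)[C-:5]=[NH2+:1]`. The bond C6-C3 breaks and the bond C3-C8 forms. C6-C8 rises to a double bond, and so does N1-C5, while the triple bond of the alkyne is given up. The atoms C3, C6 and C8 make up a three-membered ring at the transition state, and the changing bonds to C5 and N1 lie outside it.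

What would one expect without any number? The forecaster reasoned that no outside reagent takes part, so the migration should pass through one bridged arrangement and run in one stage. It reasoned that the pi system of a cyano group could reach both carbons at once, so the new contact should develop before the old bond is severed. The forecaster judged that a charge-separated product should lie high in energy, so the transition state should come late. It thought that cutting a carbon-carbon bond at a quaternary centre would be costly even with the help of bridging, and from this it guessed the height of the barrier.

Now follow the computed path from the reactant end. Two conventions come in here: unless something else is named, an energy here is an electronic energy at B3LYP-D3(BJ)/def2-SVP in the gas phase, and a barrier is counted from the minimum at the reactant end of the path, and by bond order is meant the Wiberg bond order in the IAO basis, by charge the IAO charge. Look at the migrating carbon C3 and its two partners while the energy is still on the way up: at 26% of the stretch of the path in which the bonds change the electronic energy at B3LYP-D3(BJ)/def2-SVP in the gas phase is 42.8 kcal/mol above the minimum at the reactant end of the path, with C3-C8 at 1.74 Å (bond order 0.35), C6-C3 at 1.55 Å (0.87). On the matter of sequence, the blind forecast that C3-C8 would change before C6-C3 along the path holds: along the path C3-C8 changes before C6-C3.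

The next thing to ask is how high the top of the path lies. The calculation finds a barrier of 54.2 kcal/mol in electronic energy above the minimum at the reactant end of the path at B3LYP-D3(BJ)/def2-SVP in the gas phase. A single-point energy on the same geometries yields a barrier of 62.0 kcal/mol in electronic energy above the minimum at the reactant end of the path at ωB97M-V/def2-TZVP//B3LYP-D3(BJ)/def2-SVP in the gas phase. Set against the height, the blind forecast of 40.0 kcal/mol for the barrier in electronic energy above the minimum at the reactant end of the path at B3LYP-D3(BJ)/def2-SVP in the gas phase was 14.2 kcal/mol too low.

Where does this top lie among the bond changes? The transition state lies at 57% of the stretch of the path in which the bonds change. The blind forecast that the transition state would be late holds: judged by how far the bond changes have come, the transition state is late.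

Beyond the top, look again at the same two bonds of C3, now close to the product end: at 95% of the stretch of the path in which the bonds change the electronic energy at B3LYP-D3(BJ)/def2-SVP in the gas phase is 44.0 kcal/mol above the minimum at the reactant end of the path, with C3-C8 at 1.43 Å (bond order 1.07), C6-C3 at 2.10 Å (0.12). What remains is the question whether the path pauses anywhere between its two ends. For the course as a whole, the blind forecast that the path would run in one stage holds: the path has a single stage.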